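I take the forecaster's first thought on seeing `C[N:8](C)CCC(=O)Nc1c2c([nH]n1)nnc(-c1ccccc1)c2.[CH3:9][Br:6]>>[nH]1nc(NC(CC[N+:8]([CH3:9])(C)C)=O)c2c1nnc(c2)-c1ccccc1.[Br-:6]`: two neutral partners would become a separated ion pair. Nothing would be nearby to carry that charge.

The change drawn is a substitution of halide by a tertiary amine.

I read the drawing next. N8-C9 forms. C9-Br6 breaks. The rest of the substrate is a spectator in the drawing, and I keep my eye on those two bonds.

Now I follow the reasoning on the barrier. The forecaster judged N8 a good nucleophile. It judged the methyl carbon C9 an easy target. It thought bromide a decent leaving group. The large substrate should help too, the forecaster argued. Its polarisable rings should spread the growing dipole. The amide hydrogen might bend toward the departing bromide, and the ring hydrogen on nitrogen might do the same. Such a contact would ease the charge on bromine and would lower the barrier. Contacts between the bromomethane and the substrate on the reactant side could offset part of that gain. The forecaster concluded that the barrier would be the net of these effects.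

Then the geometry. The transition state should be late, with C9-Br6 strongly stretched. N8-C9 should remain clearly longer than a finished ammonium bond. The forecaster pictured the methyl transfer as advanced but incomplete.

I commit to nothing further and turn to the calculation.

The source of the coordinates and energies is a neural network potential named OrbMol v2. Numbers mean gas-phase electronic energy, measured from the complex of both partners, if nothing else is said.

How high is the step? The computation returns a barrier of 26.0 kcal/mol. The blind guess of 15.0 kcal/mol for the barrier came out 11.0 kcal/mol too low. A single starting conformer lies behind the barrier.

Now the saddle point itself. I note N8-C9-Br6 at 178° in the transition structure. Bond orders (Wiberg) and charges stem from GFN2-xTB. The two changing bonds appear there with an N8-C9 bond order of 0.39 in the transition structure beside a C9-Br6 bond order of 0.54.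

The lengths come next, and I take the bond that breaks. The reactant picture has C9-Br6 measuring 1.94 Å at the reactant end. The saddle point has C9-Br6 of length 2.47 Å at the saddle. The forecast of 2.46 Å for C9-Br6 ended up 0.01 Å too short.

I go on to the bond that forms. The product picture has N8-C9 of length 1.50 Å in the path's last minimum. At the transition state I get an N8-C9 distance of 1.93 Å at the saddle point. The forecast of 2.08 Å for N8-C9 proved 0.15 Å too long. The potential aims to copy ωB97M-V/def2-TZVPD.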